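Which bonds have to be made and broken in `C1CC1[C:3]1([N+:8](=[O:2])[O-:1])CC[CH2:6]1>>[O:2]=[N:8][OH:1].C1CC1[C:3]1=[CH:6]CC1`, and how far is the barrier of this step corrected between two kinds of energy?

As drawn, from left to right, this step is a five-centre loss of nitrous acid from a nitroalkane.

One bond forms, H6-O1, and two break, H6-C6 and C3-N8. The reactant is a cyclobutane ring that carries both a nitro group and a cyclopropyl group on the single ring carbon C3. C3 bears no hydrogen: its four bonds run to N8, to the cyclopropyl ring, to C6 and to the ring methylene on its other side. C6 is itself a ring methylene, holding H6 and one further hydrogen. The nitro group is drawn with a positive charge on N8, a double bond to O2 and a single bond to O1, which carries the negative charge. The drawn path from H6 to O1 runs through C6, C3 and N8. C6-C3 rises to a double bond. The hydrocarbon `[CH:6]1=[C:3](C2CC2)CC1` is a cyclobutene in which C3 now bears the cyclopropyl group and C6 one hydrogen. The other product, `[O:2]=[N:8][OH:1]`, is neutral: N8 has its double bond to O2 and its single bond to O1, and O1 now bears the former H6.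

The class here is one where one molecule passes through the saddle point; the barriers stand above the reactant at its lowest located minimum, and B3LYP-D3(BJ)/def2-SVP supplied energies, geometries and harmonic frequencies, for an ideal gas at 298.15 K and 1 atm. To the electronic barrier are added the changes in zero-point energy and thermal enthalpy and the entropy term, which is minus the temperature times the change in entropy. This step has an electronic barrier of 45.1 kcal/mol; in free energy it stands at 39.1 kcal/mol: a correction of -6.0 kcal/mol. A lone molecule gives up neither its translation nor much of its rotation on the way up, so the entropy term stays small: -1.0 kcal/mol. 94 steps counted for the class: a median correction of -5.3 kcal/mol, four in five between -6.4 kcal/mol and -4.5 kcal/mol; this step's correction lies inside that range. Once 5.3 kcal/mol was taken off, the electronic barrier came within the margin, 1.1 kcal/mol, of the barrier in free energy in at least four of five counted steps; estimate a further step likewise. Checked on this step itself: 39.8 kcal/mol from the rule, 39.1 kcal/mol from the calculation, a distance of 0.7 kcal/mol, inside the margin.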